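`CC(=O)/[CH:3]=[N+:6](\C)[CH2-:7].CC(=O)[C:8](C)=[CH2:5]`

Bonds to make: C3-C5 and C7-C8, in `CC(=O)/[CH:3]=[N+:6](\C)[CH2-:7].CC(=O)[C:8](C)=[CH2:5]>>CC(=O)[C@H:3]1[N:6](C)[CH2:7][C@:8](C)(C(C)=O)[CH2:5]1`. I count two bonds to form and none drawn as breaking. C3-N6 and C5-C8 each drop to a single bond. The step drawn here, read from left to right, is a 1,3-dipolar cycloaddition of an azomethine ylide to an alkene.

Now I read the partners atom by atom. In `CC(=O)/[CH:3]=[N+:6](\C)[CH2-:7]`, C3 carries an acetyl group and one hydrogen. N6 carries a methyl group and the formal plus charge. C7 is a methylene end with the formal minus charge. In `CC(=O)[C:8](C)=[CH2:5]`, C5 is the methylene end of the alkene. C8 carries a methyl group and an acetyl group. That settles the connections as drawn: C3 joins C5, C7 joins C8.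

I check the other side of the arrow. The product `CC(=O)[C@@H:3]1[CH2:5][C@@:8](C)(C(C)=O)[CH2:7][N:6]1C` contains a five-membered ring with one nitrogen in it, and the formal charges are gone. I walk around that ring: C3, C5, C8, C7, N6, and back to C3. N6 holds three carbons: C3, C7 and its methyl group. C8 holds four carbons: C5, C7, its methyl group and its acetyl group. C3 keeps its hydrogen and its acetyl group. C3 and C8 are the two stereocentres.

The transition state here is exo. The path runs in one stage.

I want numbers now for the two new bonds and for the height of the path. I fix my terms. Energies are given in electronic energy at B3LYP-D3(BJ)/def2-SVP in the gas phase and a barrier is counted from the complex of the two partners, unless something else is named. Also, the charges are IAO charges and the bond orders are of Wiberg's kind, in the IAO basis.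

I put my eye on the atom pairs C3-C5 and C7-C8. 25% into the stretch of the path in which the bonds change, the electronic energy at B3LYP-D3(BJ)/def2-SVP in the gas phase stands at 3.1 kcal/mol above the complex of the two partners; C3-C5 is 2.34 Å long (bond order 0.26), C7-C8 is 2.63 Å long (0.15).

Where does the transition state lie on that stretch? 35% of the stretch of the path in which the bonds change lies before the transition state. How high does it stand? The calculation finds a barrier of 3.5 kcal/mol in electronic energy above the complex of the two partners at B3LYP-D3(BJ)/def2-SVP in the gas phase. Right beside it I set a barrier of 4.5 kcal/mol in electronic energy above the complex of the two partners at ωB97M-V/def2-TZVP//B3LYP-D3(BJ)/def2-SVP in the gas phase. How far have the two forming bonds changed by then? The two forming bonds have made 27% of their change in bond order at the transition state, on average: by that measure (under 40% early, over 60% late) it is early; where it lies on the way, in per cent of the stretch, is another measure.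

Past the transition state, I look again at C3-C5 and C7-C8. 49% into the stretch of the path in which the bonds change, the electronic energy at B3LYP-D3(BJ)/def2-SVP in the gas phase stands at 1.7 kcal/mol above the complex of the two partners; C3-C5 is 2.03 Å long (bond order 0.56), C7-C8 is 2.37 Å long (0.35). At 49% of that stretch the path is not yet at its end: the energy there lies 37.4 kcal/mol above the minimum at the product end of the path. The step as a whole has a reaction energy that comes to -35.7 kcal/mol in electronic energy between the minima at the two ends of the path at B3LYP-D3(BJ)/def2-SVP in the gas phase. For steps of this kind the more reliable ωB97M-V/def2-TZVP puts the reaction energy about 9 kcal/mol lower than B3LYP-D3(BJ)/def2-SVP does, which would make it about -45 kcal/mol for this step.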